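`COC/[CH:7]=[CH:4]/[CH:1]=[CH:9]\[CH:5]=[C:3]=O`

Which bonds among C3, C5, C9, C1, C4 and C7 have to be made, and which have to be broken, in `COC/[CH:7]=[CH:4]/[CH:1]=[CH:9]\[CH:5]=[C:3]=O>>COC[C@H:7]1[CH:4]=[CH:1][CH:9]=[CH:5][C:3]1=O`?

The step drawn here, read from left to right, is a six-electron ring closure of a dienylketene to a cyclohexa-2,4-dienone.

C3-C7 has to be made: it is the new bond on the product side, and it joins the two ends of the unsaturated stretch of the chain. As drawn, no atom leaves and no pair of bonded atoms comes apart; what is gone on the product side are double bonds. C3-C5 drops to a single bond, C9-C1 drops to a single bond, and C4-C7 drops to a single bond. Between them, C5-C9 rises to a double bond and C1-C4 rises to a double bond.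

The reactant is an open-chain ketene, and C3 is the central carbon of the ketene unit, carrying the oxygen. C7 is an alkene carbon bearing a hydrogen and a methoxymethyl group. The double bond C4-C7 is drawn trans, with the methoxymethyl group opposite C1, and the double bond C9-C1 is drawn cis, with C4 and C5 on one side. The product is a ketone with a ring of six carbon atoms. In it, C3 is the ketone carbon, and C7 is a saturated stereocentre, drawn as one enantiomer, with the methoxymethyl group and its hydrogen on it.

The class is one in which one molecule becomes another; energies, geometries and harmonic frequencies alike come from B3LYP-D3(BJ)/def2-SVP, gas phase; each reaction energy is the difference between the reactant and the product, each at its lowest located minimum: what the product side has, less what the reactant side has. For this step the calculation gives a reaction energy of -24.5 kcal/mol in electronic energy and of -22.1 kcal/mol with zero-point energy: its correction is +2.4 kcal/mol. The correction is a change in zero-point energy, the energy that every vibration keeps even at absolute zero: no molecule is gained or lost here, so the correction reflects stiffer or softer vibrations, not more or fewer of them. Taking every class together, over 14,077 computed steps in which one molecule becomes another, none larger than 26 non-hydrogen atoms, the corrections have their median at 0.0 kcal/mol; -0.9 kcal/mol to +1.8 kcal/mol holds four in five; where no class is known, nothing is added to the electronic reaction energy; keep a margin of 1.8 kcal/mol. For the 127 steps counted in this class alone the correction has a median of +1.8 kcal/mol and spans +1.6 kcal/mol to +2.3 kcal/mol in four cases of five; the step told here stands over that range. The reaction energy with zero-point energy of a further step of this class is estimated by its electronic reaction energy plus 1.8 kcal/mol, the margin being 0.5 kcal/mol, that range's farthest reach from its median; it is the correction's spread that the margin measures: how accurate the reaction energy is at this level is another matter. Here the rule by the count of molecules leaves -24.5 kcal/mol as it stands, and the calculation gives -22.1 kcal/mol: a gap of 2.4 kcal/mol, outside that rule's margin of 1.8 kcal/mol. The class's rule, worked likewise: -24.5 kcal/mol plus 1.8 kcal/mol gives -22.7 kcal/mol, 0.6 kcal/mol from the computed -22.1 kcal/mol, outside the class's margin of 0.5 kcal/mol; the nearer estimate is the class's.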